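Student: When somebody quotes the barrier of this cycloaddition, which number is meant?

Tutor: Look at the ring of atoms in which the bonds change. The diene `C/[CH:1]=[CH:5]/[CH:9]=[CH2:7]` brings four carbons, C1, C5, C9 and C7. The quinone `O=C1C=C(Cl)C(=O)[CH:4]=[CH:8]1` brings C4 and C8, the two carbons of the ring double bond that carries only hydrogens; the chlorine stands on the other double bond. These six reacting atoms close to a ring at the transition state, which has the exo shape. C7-C8 forms and C1-C4 forms. C7-C9 drops to a single bond, C5-C1 drops to a single bond and C8-C4 drops to a single bond, while C9-C5 rises to a double bond. The outcome is `C[C@@H:1]1[CH:5]=[CH:9][CH2:7][C@H:8]2C(=O)C=C(Cl)C(=O)[C@@H:4]12`, with the methyl group on C1.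

That is one saddle point. How high does it lie, and above what? Does the number stay put when the starting point of the count, the level or the medium is changed?

A convention comes ahead of any number: unless something else is named, an energy here is an electronic energy at ωB97M-V/def2-TZVP on geometries from B3LYP-D3(BJ)/def2-SVP in the gas phase, and a barrier is counted from the separated molecules. For this saddle point the calculation gives a barrier in electronic energy above the separated molecules at ωB97M-V/def2-TZVP//B3LYP-D3(BJ)/def2-SVP in the gas phase that comes to 13.9 kcal/mol.

Now the starting point. Two partners can meet in a complex on their way to the saddle point, and the climb can be counted from there. The same saddle point then has a barrier in electronic energy above the complex of the two partners at ωB97M-V/def2-TZVP//B3LYP-D3(BJ)/def2-SVP in the gas phase that comes to 18.8 kcal/mol. How far apart do the two zeros lie at the level of the geometries? There, counted from the complex of the two partners the barrier in electronic energy at B3LYP-D3(BJ)/def2-SVP in the gas phase is 9.0 kcal/mol higher than counted from the separated molecules. The depth of the complex is no sharp number here: in a double-zeta basis close partners borrow each other's basis functions, and that lowers both the complex and the transition state by a few kcal/mol against the separated molecules.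

Next the level, with every geometry kept as it is. Side by side, the barrier in electronic energy above the separated molecules in the gas phase, always with the saddle point and the minima on both sides as optimised at B3LYP-D3(BJ)/def2-SVP, comes to 6.4 kcal/mol at B3LYP-D3(BJ)/def2-SVP, 9.6 kcal/mol at M06-2X/6-31G(d), 12.5 kcal/mol at ωB97X-D/6-311+G(d,p), 10.7 kcal/mol at ωB97X-D/def2-SVP and 13.9 kcal/mol at ωB97M-V/def2-TZVP. Each entry can also be read as a shift. Taking one of them, set against B3LYP-D3(BJ)/def2-SVP, M06-2X/6-31G(d)//B3LYP-D3(BJ)/def2-SVP raises the barrier, counted from the separated molecules, by 3.2 kcal/mol, both in electronic energy in the gas phase. In the same way, set against B3LYP-D3(BJ)/def2-SVP, ωB97X-D/def2-SVP//B3LYP-D3(BJ)/def2-SVP raises the barrier, counted from the separated molecules, by 4.3 kcal/mol, both in electronic energy in the gas phase. With another basis for that functional, set against B3LYP-D3(BJ)/def2-SVP, ωB97X-D/6-311+G(d,p)//B3LYP-D3(BJ)/def2-SVP raises the barrier, counted from the separated molecules, by 6.1 kcal/mol, both in electronic energy in the gas phase.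

The medium is left. For the one solvent, going from the gas phase to a conductor-like polarizable continuum model of toluene at B3LYP-D3(BJ)/def2-SVP, in electronic energy, moves the barrier, counted from the separated molecules, by 0.2 kcal/mol, which counts as about the same. For the other, going from the gas phase to a conductor-like polarizable continuum model of acetonitrile at B3LYP-D3(BJ)/def2-SVP, in electronic energy, moves the barrier, counted from the separated molecules, by 0.5 kcal/mol, which counts as about the same. With the second solvent model, going from the gas phase to the SMD (solvation model based on density) continuum model of acetonitrile at B3LYP-D3(BJ)/def2-SVP, in electronic energy, moves the barrier, counted from the separated molecules, by 0.1 kcal/mol, which counts as about the same.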